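`C[C:1](=[O:8])[N:5](C)[Si:9](C)(C)c1ccncc1>>C/[C:1]([O:8][Si:9](C)(C)c1ccncc1)=[N:5]\C`

`C[C:1](=[O:8])[N:5](C)[Si:9](C)(C)c1ccoc1>>C/[C:1]([O:8][Si:9](C)(C)c1ccoc1)=[N:5]\C`

The two reactions drawn here belong to one class: read from left to right, each is a 1,3-shift of a silyl group from nitrogen to oxygen.

The single change between the two structures is the ring on Si9: a 4-pyridyl group in the 4-pyridyl member, a 3-furyl group in the 3-furyl member. Each reactant is an acetamide: C1 bears a methyl group and the carbonyl oxygen O8, and N5 bears a methyl group and the silyl group. Besides the ring, Si9 carries two methyl groups, and these are the same in both members. In both reactions, in the same step, the Si9-O8 bond forms and the Si9-N5 bond breaks, while N5-C1 rises to a double bond and C1-O8 drops to a single bond. The changed group is bonded directly to Si9, the atom at which one bond forms and another breaks. The ring of the 4-pyridyl member has six atoms, one of them nitrogen, and is attached through the carbon opposite that nitrogen. The ring of the 3-furyl member has five atoms, one of them oxygen, and is attached through a carbon with one ring carbon between it and that oxygen. The product of each member is a silyl imidate, in which Si9, with its ring and two methyl groups, stands on O8.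

Both members' barriers are counted from the reactant at its lowest located minimum; the numbers compared are electronic energies at B3LYP-D3(BJ)/def2-SVP; no structure is optimised anew in the solvent model: the geometries are the gas-phase ones; at 1.0 kcal/mol or less a gap counts as too close to call. The barriers in the gas phase are 15.7 kcal/mol for the 4-pyridyl member and 18.3 kcal/mol for the 3-furyl member: the 4-pyridyl member has the lower barrier, by 2.6 kcal/mol. The 4-pyridyl member's barrier stands at 16.0 kcal/mol and the 3-furyl member's at 18.2 kcal/mol in a conductor-like polarizable continuum model of toluene; between the two lies a gap of 2.2 kcal/mol, the 4-pyridyl member being the lower. From the gas phase to the conductor-like model of toluene the 4-pyridyl member's barrier moves by +0.3 kcal/mol and the 3-furyl member's by -0.1 kcal/mol; the gap between the two, counted as the 3-furyl member's barrier less the 4-pyridyl member's, changes from +2.6 kcal/mol to +2.2 kcal/mol, by 0.4 kcal/mol. For the 244 pairs counted in this class, which 171 reactions make up, a gap moves by 0.1 kcal/mol in the median where a barrier moves by 0.4 kcal/mol (sizes alone), and by 0.3 kcal/mol or less in eight pairs of ten; where the gap is called in the gas phase, in 162 pairs, the order holds in the conductor-like model of toluene in 155, turns in none and is too close to call in 7; the count takes in this pair too. As for a further pair of this class, the gap in the conductor-like model of toluene is usually found within 0.3 kcal/mol of the gap in the gas phase; a barrier by itself moves by 0.4 kcal/mol in the median, at least twice as far as a gap (0.1 kcal/mol); these numbers are on the change of medium alone, not on how true the continuum model is. Worked on this pair: a move of 0.4 kcal/mol, beyond the allowance of 0.3 kcal/mol; the pair's order holds: the 4-pyridyl member has the lower barrier in the gas phase and in the conductor-like model of toluene.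

How often such an estimate holds was counted on some computed cases of the class; for further cases it may hold less often.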